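Student: What happens along the path of `CC[O:1][C@:7]1(C[Si](C)(C)C)[N:4]=[N:2]1>>CC[O:1][C:7]C[Si](C)(C)C.[N:4]#[N:2]`, and where does its transition state come?

Tutor: Let us take it slowly and start from the drawing, reading the left side atom by atom. The reactant, `CC[O:1][C:7]1(C[Si](C)(C)C)[N:4]=[N:2]1`, holds a three-membered ring. C7 is the carbon of that ring, and N4 and N2 are its other members, joined to each other by a double bond. Two groups sit on C7. One is an ethoxy group, bonded through O1. The other is a methylene carbon, and that carbon carries the trimethylsilyl group. So C7 is bonded to O1, to the methylene carbon, to N4 and to N2.

Now the right side. In `CC[O:1][C:7]C[Si](C)(C)C`, C7 is left bonded to O1 and the methylene carbon alone, and the ethoxy and trimethylsilyl groups are bonded as they were on the left. Beside it stands `[N:4]#[N:2]`, where N4 and N2 are triply bonded and leave as one molecule. Reading across the arrow, two bonds break, C7-N4 and C7-N2, and the drawing shows none forming. As drawn, from left to right, this step is a loss of dinitrogen from a diazirine to a carbene.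

To follow this along the path, two conventions come into play. What follows is electronic energy at B3LYP-D3(BJ)/def2-SVP in the gas phase wherever nothing else is named, with each barrier counted from the minimum at the reactant end of the path. For the bonds at C7, by bond order is meant the Wiberg bond order in the IAO basis.

Take C7 and look at its links to the two nitrogens, C7-N4 and C7-N2. Once 1% of the stretch of the path in which the bonds change lies behind, the electronic energy at B3LYP-D3(BJ)/def2-SVP in the gas phase has come to 10.7 kcal/mol above the minimum at the reactant end of the path; C7-N4 measures 1.63 Å (bond order 0.84), C7-N2 measures 1.49 Å (0.94).

Where does the transition state lie? The transition state comes at 27% of the stretch of the path in which the bonds change.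

How high does it stand? The climb comes out as a barrier of 27.1 kcal/mol at B3LYP-D3(BJ)/def2-SVP in the gas phase, in electronic energy, above the minimum at the reactant end of the path, and beside it stands a barrier of 29.1 kcal/mol at ωB97M-V/def2-TZVP//B3LYP-D3(BJ)/def2-SVP in the gas phase, in electronic energy, above the minimum at the reactant end of the path.

How far have the two breaking bonds come at that point? At the transition state the two breaking bonds stand, on average, at 35% of their change in bond order; under 40% counts as early and over 60% as late, so it is early; the per cent of the stretch measures something else, the place on the way. The path has a single stage.

Now look again at C7-N4 and C7-N2, the two bonds that the drawing has breaking. Once 96% of the stretch of the path in which the bonds change lies behind, the electronic energy at B3LYP-D3(BJ)/def2-SVP in the gas phase has come to 3.9 kcal/mol above the minimum at the reactant end of the path; C7-N4 measures 2.75 Å (bond order 0.05), C7-N2 measures 2.53 Å (0.06). At 96% of that stretch the path is not yet at its end: the energy there lies 5.5 kcal/mol above the minimum at the product end of the path. The calculation finds a -1.6 kcal/mol reaction energy at B3LYP-D3(BJ)/def2-SVP in the gas phase, in electronic energy, between the minima at the two ends of the path.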